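The rings of compound P, `C[C@@H](C1CC1)N1Cc2cc(-c3ccn4n[c:8](N)[c:1](-[c:6]5[c:3]([CH3:4])nn(C)[cH:5]5)[c:2]4[n:7]3)cc(C(F)(F)F)c2C1=O`, are these: a five-membered ring fused to a six-membered ring with a nitrogen atom shared at the fusion, and C1 of the five-membered ring bonded through C6-C1 to a second five-membered ring, which holds adjacent nitrogen atoms, the outer one carrying a methyl group. The six-membered ring also carries a benzene ring with a trifluoromethyl group, and that benzene ring is fused to a five-membered lactam ring, whose nitrogen bears a carbon with a methyl group and a cyclopropyl ring. Around C6-C1 of compound P, C8 bears an amino group, C2 belongs to a fused ring, C3 bears a methyl group and C5 bears a hydrogen. Both geometries and energies come from the neural network potential OrbMol v2.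

Compound Q, `CC1(C)CCC(C)(C)c2c1c[c:10](C)[c:14](-[n:13]1[c:11]([NH2:12])nc3cc(C(=O)O)cc[c:15]31)[cH:9]2`, joins a benzene ring to a five-membered ring through N13-C14. That benzene ring is fused to a saturated six-membered ring with a pair of methyl groups on each carbon next to the fusion, and the five-membered ring is fused to a second benzene ring carrying a carboxylic acid. Of the four atoms beside the axis of compound Q, C10 bears a methyl group, C9 bears a hydrogen, C11 bears an amino group and C15 belongs to a fused ring.

Compound R, `CNC(=O)/C=C(\c1ccccc1)c1ccc2n[c:20]([NH2:22])[c:24](-[c:17]3[c:23]([C:21](F)(F)F)cc(F)c[cH:25]3)[n:19]2c1`, joins a benzene ring through C24-C17 to a five-membered ring, which is fused to a six-membered ring through a shared nitrogen. The benzene ring carries a fluorine atom, and the six-membered ring carries an alkene bearing a phenyl ring and an amide with a methyl group on its nitrogen. Around C24-C17 of compound R, C23 bears a trifluoromethyl group, C25 bears a hydrogen, C20 bears an amino group and N19 belongs to a fused ring. Each shows a biaryl-type turn through the plane.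

How do the barriers to these turns rank? The answer begins with the atoms that meet.

In compound P both rings at the axis are five-membered. Going through the plane brings C3 of compound P past C2 and C5 past C8. Where C3 of compound P passes C2, the nearest approach is H4···N7 at 2.62 Å. At the top of the barrier the angle between the two ring planes of compound P comes to 10°; it is about 45° in the starting form and about 55° in the final form.

In compound Q a five-membered ring meets a benzene ring at the axis. Going through the plane brings C11 of compound Q past C9 and C15 past C10. At the top of the barrier, where C11 of compound Q meets C9, H12···H9 is down to 1.97 Å. The twist of one ring against the other of compound Q reads 11° at the top of the barrier, against about 85° in the starting form and about 75° in the final form.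

Compound R has the same pairing of a five-membered ring with a benzene ring. At the top of the barrier C20 of compound R faces C25 and N19 faces C23. Where C20 of compound R passes C25, H22···H25 closes to 1.99 Å at the top of the barrier. In the starting form the twist about C24-C17 of compound R is about 85°, at the top of the barrier 13°, in the final form about 60°. The group joined through C23-C21 of compound R turns as well.

Counting starts at the first minimum, in gas-phase electronic energy. The calculation shows a 5.0 kcal/mol barrier for compound P. One starting conformer of each molecule was followed. The same count gives a barrier of 28.1 kcal/mol for compound Q, and the third turn takes a climb of 22.0 kcal/mol to the saddle point for compound R. The step of compound P ends 1.2 kcal/mol above its start. The end minus the start of compound Q is 0.2 kcal/mol, too little to call one the lower. Counted from the start, the final form of compound R is 1.2 kcal/mol higher.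

The barriers rise in the order compound P, compound R, compound Q. Each value belongs to the framework drawn for it. These molecules differ in more than the groups next to the axis. The lactam of compound P, the carboxylic acid of compound Q and the alkene of compound R all lie away from the turning bond. One way over the top was computed for each molecule, and more may exist. All of these numbers come from the same calculation. The potential approximates ωB97M-V/def2-TZVPD.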